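Exam question: how high is the barrier of this step, given that one saddle point can be quoted as several correct numbers?

The diene `C[C:7]1=[CH:8]CC[CH:3]=[CH:6]1` carries a methyl group on C7, and C7 stands directly next to its reacting end C8. The other reacting end, C3, bears a hydrogen, and two methylene groups link C3 and C8 within the ring. The partner `[O:9]=[CH:4]c1ncco1` is an aldehyde: C4 bears a hydrogen and an oxazole ring, joined at the ring carbon between oxygen and nitrogen, and C4 is double-bonded to O9.

The reaction as drawn is `C[C:7]1=[CH:8]CC[CH:3]=[CH:6]1.c1coc([CH:4]=[O:9])n1>>C[C:7]1=[CH:6][C@@H:3]2CC[C@H:8]1[C@H:4](c1ncco1)[O:9]2`.

The step drawn here, read from left to right, is a hetero-Diels-Alder reaction of a diene with a heterodienophile.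

Two bonds form, C8-C4 and C3-O9. C8-C7 drops to a single bond, C6-C3 drops to a single bond, C4-O9 drops to a single bond, and C7-C6 rises to a double bond. At the transition state, which is endo, the reacting atoms form a ring of six atoms.

Three questions are open. How high does this saddle point stand? How far does its number move from one level of theory to another? And what does a continuum medium do to it?

For the energies that follow, unless something else is named, an energy here is an electronic energy at ωB97M-V/def2-TZVP on geometries from B3LYP-D3(BJ)/def2-SVP in the gas phase and a barrier is counted from the separated molecules. The calculation finds a 17.5 kcal/mol barrier at ωB97M-V/def2-TZVP//B3LYP-D3(BJ)/def2-SVP in the gas phase, in electronic energy, above the separated molecules.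

Turning to the level of theory, level after level on the same structures (the saddle point and the minima on both sides, from B3LYP-D3(BJ)/def2-SVP), the barrier in electronic energy above the separated molecules in the gas phase reads 12.8 kcal/mol at B3LYP-D3(BJ)/def2-SVP, 14.0 kcal/mol at PBE0-D3(BJ)/def2-TZVP, 16.2 kcal/mol at ωB97X-D/def2-SVP, 20.2 kcal/mol at ωB97X-D/def2-TZVP and 17.5 kcal/mol at ωB97M-V/def2-TZVP.

Each reading can also be set against the level that supplied the geometries. To begin with, in electronic energy in the gas phase, the change from B3LYP-D3(BJ)/def2-SVP to PBE0-D3(BJ)/def2-TZVP//B3LYP-D3(BJ)/def2-SVP raises the barrier, counted from the separated molecules, by 1.2 kcal/mol. Next, in electronic energy in the gas phase, the change from B3LYP-D3(BJ)/def2-SVP to ωB97X-D/def2-SVP//B3LYP-D3(BJ)/def2-SVP raises the barrier, counted from the separated molecules, by 3.4 kcal/mol. With the triple-zeta basis of that same functional, in electronic energy in the gas phase, the change from B3LYP-D3(BJ)/def2-SVP to ωB97X-D/def2-TZVP//B3LYP-D3(BJ)/def2-SVP raises the barrier, counted from the separated molecules, by 7.4 kcal/mol.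

The medium comes last, with two continuum models for each of two solvents. Taking the polar nitrile solvent, the barrier, counted from the separated molecules, moves by 0.1 kcal/mol on the way from the gas phase into a conductor-like polarizable continuum model of acetonitrile, at B3LYP-D3(BJ)/def2-SVP, in electronic energy: the two values count as about the same. In the second model, the barrier, counted from the separated molecules, moves by 0.8 kcal/mol on the way from the gas phase into the SMD (solvation model based on density) continuum model of acetonitrile, at B3LYP-D3(BJ)/def2-SVP, in electronic energy: the two values count as about the same. For the other solvent, the barrier, counted from the separated molecules, moves by 0.1 kcal/mol on the way from the gas phase into a conductor-like polarizable continuum model of toluene, at B3LYP-D3(BJ)/def2-SVP, in electronic energy: the two values count as about the same. Finally, the barrier, counted from the separated molecules, rises by 1.2 kcal/mol on the way from the gas phase into the SMD (solvation model based on density) continuum model of toluene, at B3LYP-D3(BJ)/def2-SVP, in electronic energy.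

Where does the step lead? Its end is the bicyclic product, with C3-O9 and C8-C4 in place.

The step has a reaction energy of -12.7 kcal/mol at B3LYP-D3(BJ)/def2-SVP in the gas phase, in electronic energy, between the minima at the two ends of the path.

The step shows a reaction energy of -18.1 kcal/mol at ωB97M-V/def2-TZVP//B3LYP-D3(BJ)/def2-SVP in the gas phase, in electronic energy, between the minima at the two ends of the path.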